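The reactant `C[C:5]1=[C:3](N)[NH:7][CH2:4][CH:1]1C` is a ring of five atoms. C1 carries a methyl group and a hydrogen and is joined to the methylene carbon C4 and to C5. C5 bears a second methyl group and is drawn with a double bond to C3. C3 carries an amino group outside the ring and is joined to N7, which bears a hydrogen and links back to C4.

What must change to reach `C/[C:5](=[C:3](\N)[NH+:7]=[CH2:4])[CH-:1]C`? C1-C4 breaks, and the ring opens into a chain. As drawn, C1 ends with a negative formal charge and N7 with a positive one, and C4-N7 rises to a double bond.

How costly should this be? The forecaster reasoned that the electron pair of the breaking bond would stay on C1 and that the lone pair of N7 would come to the aid of C4. It thought the negative charge could spread over the neighbouring double bond, and it thought the amino group would help to carry the positive charge. Even so, the forecaster expected separated charges with no surrounding medium to make the step strongly uphill. A very demanding activation was therefore expected.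

Where should the saddle point lie, and what shape should the path have? The forecaster argued that a strongly uphill step should have a transition state like the product. It reasoned that the electronic shifts would accompany the stretch of the one breaking bond, so a smooth rise to one saddle was expected.

Two conventions come in here. For the energies, what follows is electronic energy at B3LYP-D3(BJ)/def2-SVP in the gas phase wherever nothing else is named, with each barrier counted from the minimum at the reactant end of the path. For the bonds, bond orders are Wiberg bond orders in the IAO basis.

The place to look is the separation between C1 and C4 at the top of the path. The calculation gives that 60% into the stretch of the path in which the bonds change, the electronic energy at B3LYP-D3(BJ)/def2-SVP in the gas phase stands at 53.0 kcal/mol above the minimum at the reactant end of the path; C1-C4 is 2.52 Å long (bond order 0.41). On the location of the saddle point: the blind forecast that the transition state would be late holds: judged by how far the bond changes have come, the transition state is late.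

How high is the climb? The calculation gives a barrier of 53.0 kcal/mol in electronic energy above the minimum at the reactant end of the path at B3LYP-D3(BJ)/def2-SVP in the gas phase. On the same geometries it gives a barrier of 60.2 kcal/mol in electronic energy above the minimum at the reactant end of the path at ωB97M-V/def2-TZVP//B3LYP-D3(BJ)/def2-SVP in the gas phase. On the height: the blind forecast of 62.0 kcal/mol for the barrier in electronic energy above the minimum at the reactant end of the path at B3LYP-D3(BJ)/def2-SVP in the gas phase came out 9.0 kcal/mol too high.

What remains between C1 and C4 at the product end of the stretch, and where does the energy stand there? The calculation gives that 99% into the stretch of the path in which the bonds change, the electronic energy at B3LYP-D3(BJ)/def2-SVP in the gas phase stands at 47.8 kcal/mol above the minimum at the reactant end of the path; C1-C4 is 2.95 Å long (bond order 0.19).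

The remaining question is the shape of the path. On that, the blind forecast that the path would run in one stage holds: along the path the bonds change in one stage.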